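As drawn, the case under discussion is `c1nc2n(cc(nc2Nc2cc(CN3CC[N:8](CC3=O)C)ns2)C)c1-c1cn[nH]c1.[CH2:4](C=C)[Br:2]>>C=C[CH2:4][N@+:8]1(C)CCN(Cc2cc(Nc3nc(C)cn4c(-c5cn[nH]c5)cnc34)sn2)C(=O)C1.[Br-:2]`. On the substrate the reacting atom is N8, which bears a methyl group and two ring methylene groups, one of them bonded to the ring carbonyl carbon. On the allyl bromide the reacting atom is C4, which bears Br2 and is bonded to the vinyl group. The rest of the substrate holds no reacting atom. Between the two sides N8-C4 forms and C4-Br2 breaks; in the product N8 carries four carbons and a formal positive charge, and bromide stands apart. What happens here is a halide displacement at carbon by a tertiary amine.

How high is the barrier of this step, and how far does its number move when the kind of energy or the zero of the count is changed? Throughout, the zero is the separate molecules, with gas-phase electronic energy, unless said otherwise. The origin of both energies and geometries is OrbMol v2, a neural network potential. For this saddle point the computation yields an 18.6 kcal/mol barrier in electronic energy above the isolated molecules. A single initial conformer stands behind the barrier.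

The next kind of energy available in this case is free energy. Its treatment of low modes after Grimme places the entropy of each vibration between that of a harmonic oscillator and that of a free rotor, the softer the vibration the closer to the rotor, while zero-point energy and enthalpy stay harmonic. The same saddle point now carries a 34.3 kcal/mol barrier in free energy (low modes after Grimme, 298 K, 1 atm) above the separated molecules. Put as a shift, free energy in place of electronic energy raises the barrier from the isolated molecules by 15.7 kcal/mol.

What of the zero itself? Two partners offer a second one, the minimum that they form with each other. Taken from there, the saddle point carries a 28.4 kcal/mol barrier in electronic energy above the two partners' complex. The distance between the two zeros is plain: the electronic barrier is 9.8 kcal/mol higher from the complex of both partners than from the isolated molecules. Returning to free energy, the calculation assigns the same saddle point a 30.1 kcal/mol barrier in free energy above the partners' complex. The potential approximates ωB97M-V with def2-TZVPD.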